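How far along its path does the saddle point of this step lie, and where does that put it among steps of its kind?

Let us begin with what the drawing itself offers, the groups on and beside the reacting atoms: `[BH3-:5][NH3+:1].Fc1cc(F)cc([N:3]=[CH2:2])c1>>[BH2:5][NH2:1].Fc1cc(F)cc([NH:3][CH3:2])c1`. On the left stand two molecules. The first, `[BH3-:5][NH3+:1]`, is a boron atom joined to a nitrogen atom. B5 carries three hydrogens, among them H5, and N1 carries three hydrogens, among them H1. As drawn, the boron bears a minus charge and the nitrogen a plus charge. The second molecule, `[CH2:2]=[N:3]c1cc(F)cc(F)c1`, has a carbon-nitrogen double bond between C2 and N3. C2 is a methylene end: besides N3, it bears two hydrogens and nothing else. N3 bears no hydrogen, and its other neighbour is a carbon of a six-membered benzene ring. Two fluorine atoms sit on that ring, each in a meta position to the carbon that holds N3, and the two ring carbons right beside that carbon carry hydrogens.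

As drawn, from left to right, this step is a transfer of two hydrogens from an amine borane to an imine.

Now follow the named atoms. H1 moves from N1 to N3, and H5 moves from B5 to C2. Two bonds form, H1-N3 and H5-C2, and two break, H1-N1 and B5-H5. Both hydrogens come from neighbouring atoms of one molecule and go to neighbouring atoms of the other: N1 is bonded to B5, and N3 is bonded to C2. H1 thus passes from nitrogen to nitrogen, while H5 passes from boron to carbon. C2-N3 drops to a single bond.

On the right stands `[BH2:5][NH2:1]`, in which B5 and N1 remain bonded, each holding two hydrogens, and the charges of the drawing are gone. Beside it stands `[CH3:2][NH:3]c1cc(F)cc(F)c1`. There N3 holds the former H1, C2 and the ring, and C2 has become a methyl group with the former H5 as its third hydrogen. The ring and its two fluorine atoms appear unchanged on this side. The drawing places all four bond changes in the same step, so the question now is how far these bonds have come at the saddle point, one by one and on the mean.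

A bond's progress is the share made of its change in Wiberg bond order from end to end of the path; the energies, electronic, in the gas phase, at B3LYP-D3(BJ)/def2-SVP, count from the complex of the two partners. 11.9 kcal/mol up to the saddle point, -30.7 kcal/mol from end to end of the path. At the saddle point H1-N3 measures 1.49 Å (bond order 0.28), H5-C2 measures 1.40 Å (bond order 0.43), H1-N1 measures 1.15 Å (bond order 0.62) and B5-H5 measures 1.38 Å (bond order 0.51). There the four forming and breaking bonds have come 35% of their way on the mean; in its class, 82 steps computed alike, the median is 38% and eight of ten lie between 35% and 40%: this step lies at the lower edge of that span, within a point of its end. Of these steps the half with a reaction energy of -20.6 kcal/mol or under has its saddle points at a median of 38%, the other half at 38%: within a point of each other: in this class the two halves do not part; this step is of the more downhill half. Three classes, computed alike and ordered by their median reaction energies, each with that median and, behind it, the median of how far the bonds have come at its saddle points: a reduction of a carbonyl group by a borane (hydride from boron to carbon), 156 steps: -41.2 kcal/mol, 31%; this step's class, 82 steps: -20.6 kcal/mol, 38%; a [2,3] rearrangement of an allyl sulfinate to an allyl sulfone, 38 steps: +3.2 kcal/mol, 46%. In this step's class the bonds have come within 3 points of the class's median in eight of ten or more of the steps: so much to allow for on a next step of the class. At the more reliable ωB97M-V/def2-TZVP the median reaction energy for the [2,3] rearrangement of an allyl sulfinate to an allyl sulfone would be about -11 kcal/mol in place of +3.2 kcal/mol, so over half of the steps counted for it are downhill, not uphill.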